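The reactant `[H]/N=[C:4](/N)[C:5](=C)/[N:1]=[N:2]/C` carries three things on the alkene carbon C5: a terminal methylene group, the amidine carbon C4 and the azo nitrogen N1. C4 itself bears an imino nitrogen and an amino group. N1 is doubly bonded to N2, and N2 holds a methyl group. In the product `[H]/N=[C:4](/N)[N:2](C)[N:1]=[C:5]=C` the amidine carbon stands on N2, beside that methyl group, and C5 sits in the middle of a cumulated unit between N1 and the methylene carbon. Read from the drawings, C4-N2 forms and C4-C5 breaks. C5-N1 rises to a double bond, and N1-N2 drops to a single bond. The four labelled atoms C4, C5, N1 and N2 make up a ring of four atoms at the transition state.

From the structures alone, a forecaster reasoned that lone-pair density on N2 could attack the polarised amidine carbon, and it reasoned that the amino group would steady positive character growing on C4. The forecaster argued that the bond to be cut joins two conjugated carbons, that C4 would have to bridge two atoms kept apart by a nitrogen, and that the product would give up the conjugation of the starting azoalkene; the barrier was therefore expected to be high. The forecaster thought that C4 would have to swing across before coming within bonding reach of N2, so the bond to C5 was expected to loosen before the new bond to N2 formed. The saddle point was expected to be central. No stable open species should lie between the two ends, in the forecaster's view, so a single smooth passage was expected.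

Two conventions are needed for the walk along the path. For energies, barriers are counted from the minimum at the reactant end of the path; unless something else is named they are given in electronic energy, in the gas phase, at B3LYP-D3(BJ)/def2-SVP. For the bonds, by bond order is meant the Wiberg bond order in the IAO basis.

The place to look is the amidine carbon and its two contacts, the old one to C5 and the new one to N2. On the reactant side of the summit, 25% into the stretch of the path in which the bonds change, the electronic energy at B3LYP-D3(BJ)/def2-SVP in the gas phase stands at 48.6 kcal/mol above the minimum at the reactant end of the path; C4-N2 is 1.91 Å long (bond order 0.23), C4-C5 is 1.64 Å long (0.88). Where does the summit itself stand? The transition state lies at 61% of the stretch of the path in which the bonds change. On that location, the blind forecast that the transition state would be central holds: judged by how far the bond changes have come, the transition state is central. The same two contacts are then worth inspecting beyond the summit, on the product side: 75% into the stretch of the path in which the bonds change, the electronic energy at B3LYP-D3(BJ)/def2-SVP in the gas phase stands at 59.5 kcal/mol above the minimum at the reactant end of the path; C4-N2 is 1.51 Å long (bond order 0.86), C4-C5 is 2.14 Å long (0.21).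

The sequence of the two bonds is the next matter. The blind forecast that C4-C5 would change before C4-N2 along the path has the numbers leaning against it: they put C4-N2 slightly ahead, though not by enough on every measure for a firm call. As for the profile as a whole, the forecast that the path would run in one stage holds: the path has a single stage.

What remains is the height of the summit. The computed path has a 66.0 kcal/mol barrier in electronic energy above the minimum at the reactant end of the path at B3LYP-D3(BJ)/def2-SVP in the gas phase. A single-point energy on the same geometries yields a 68.2 kcal/mol barrier in electronic energy above the minimum at the reactant end of the path at ωB97M-V/def2-TZVP//B3LYP-D3(BJ)/def2-SVP in the gas phase. Regarding the height, the blind forecast of 38.0 kcal/mol for the barrier in electronic energy above the minimum at the reactant end of the path at B3LYP-D3(BJ)/def2-SVP in the gas phase lies 28.0 kcal/mol under the calculated value.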